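`COc1ccc([N+:9]([BH3-:8])=[CH2:4])cc1>>COc1ccc([N:9]([BH2:8])[CH3:4])cc1`

`Fc1ccccc1[N+:9]([BH3-:8])=[CH2:4]>>Fc1ccccc1[N:9]([BH2:8])[CH3:4]`

Each of the two reactions drawn here, read from left to right, is a hydride shift from boron to carbon in the Lewis adduct of a borane and an imine.

The single change between the two structures is the aryl group on N9: a 4-methoxyphenyl ring in the 4-methoxyphenyl member, a 2-fluorophenyl ring in the 2-fluorophenyl member. In each reactant N9 carries a formal positive charge and three neighbours: that aryl ring, the methylene carbon C4, joined to N9 by a double bond, and the boron atom B8, which bears a formal negative charge and three hydrogens, H8 among them. For both members the drawing has the same bond changes: H8-C4 forms, B8-H8 breaks, and C4-N9 drops to a single bond. The varied group stands on N9, an atom that keeps the same three neighbours and is bonded directly to C4 and to B8, the two atoms that exchange H8. In the 4-methoxyphenyl member the methoxy group stands on the ring carbon opposite the one bonded to N9; in the 2-fluorophenyl member the fluorine stands on a ring carbon adjacent to it. Each product is uncharged: N9 bears the unaltered aryl ring, C4 as a methyl group, and B8 with its two remaining hydrogens.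

Gaps of 1.0 kcal/mol or less are left uncalled; for either member a barrier is the height above the reactant at its lowest located minimum; the numbers compared are electronic energies in the gas phase; both levels are asked on one set of geometries, optimised at B3LYP-D3(BJ)/def2-SVP.

At B3LYP-D3(BJ)/def2-SVP one finds a barrier of 28.0 kcal/mol for the 4-methoxyphenyl member and of 26.3 kcal/mol for the 2-fluorophenyl member; the 2-fluorophenyl member's is the lower by 1.7 kcal/mol.

The 4-methoxyphenyl member's barrier stands at 27.5 kcal/mol and the 2-fluorophenyl member's at 26.2 kcal/mol at ωB97M-V/def2-TZVP: the 2-fluorophenyl member has the lower one, by 1.3 kcal/mol.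

Going from B3LYP-D3(BJ)/def2-SVP to ωB97M-V/def2-TZVP, the barrier of the 4-methoxyphenyl member moves by -0.5 kcal/mol, that of the 2-fluorophenyl member by -0.1 kcal/mol: the gap (the 2-fluorophenyl member's barrier less the 4-methoxyphenyl member's) goes from -1.7 kcal/mol to -1.3 kcal/mol and so moves by 0.4 kcal/mol.

Among 115 counted pairs that 80 reactions of the class form, by size, the median move is 0.7 kcal/mol for a barrier and 0.8 kcal/mol for a gap, and eight gaps of ten move by 1.5 kcal/mol or less; among the 75 pairs with a called gap at B3LYP-D3(BJ)/def2-SVP the order is the same at ωB97M-V/def2-TZVP for 65, the other way round for none and too close to call for 10; this pair is among those counted.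

Should a further pair of this class come up, take the gap at B3LYP-D3(BJ)/def2-SVP as the estimate of the gap at ωB97M-V/def2-TZVP, usually to within 1.5 kcal/mol; a barrier by itself moves by 0.7 kcal/mol in the median, no further than a gap (0.8 kcal/mol); none of these numbers says how accurate either level is.

For this pair the gap's move is 0.4 kcal/mol: within the 1.5 kcal/mol of eight in ten; the 2-fluorophenyl member has the lower barrier at B3LYP-D3(BJ)/def2-SVP and at ωB97M-V/def2-TZVP alike: the order holds.

How often such an estimate holds was counted on some computed cases of the class; for further cases it may hold less often.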